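Start with the groups, read off the labelled reaction: `COC(=O)[C@:4]12O[C@H:1]([CH:3]=[CH:6]1)[C:8](C(F)(F)F)=[C:9]2C(F)(F)F>>COC(=O)[c:4]1o[cH:1][c:8](C(F)(F)F)[c:9]1C(F)(F)F.[CH:6]#[CH:3]`. C4 is a ring carbon with four heavy-atom neighbours: it bears the methyl ester group and is bonded to the ring oxygen, to C6 and to C9. C1, the other carbon on that oxygen, bears one hydrogen and is bonded to C3 and C8. So the oxygen bridges C4 and C1, and two two-carbon bridges link those same carbons. One bridge is C3 and C6, joined by a double bond, and each of these two carbons carries one hydrogen and nothing else. The other bridge is C8 and C9, also joined by a double bond, and each of these bears a trifluoromethyl group. C9 is bonded to C4, so the trifluoromethyl group on C9 and the ester group on C4 stand on neighbouring carbons. C8 is bonded to C1, whose one substituent is hydrogen. The two bridgeheads therefore differ as drawn: ester group at C4, hydrogen at C1. The carbocycle through C1, C3, C6, C4, C9 and C8 has six atoms, and each of the two rings through the oxygen has five.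

As drawn, from left to right, this step is a retro-Diels-Alder loss of an alkyne from a 7-oxanorbornadiene to a furan.

Now the bonds. Two bonds break, C4-C6 and C1-C3, and the drawn reaction has no bond forming between atoms that were unbonded. C3 and C6 leave as the alkyne, with one hydrogen on each carbon, and C3-C6 rises to a triple bond. What stays behind is the five-membered ring of the oxygen, C4, C9, C8 and C1, which is the furan. In that ring C4-C9 rises to a double bond and C8-C1 rises to a double bond, while C9-C8 drops to a single bond. All the substituents stay where they were: the ester group on C4, next to the oxygen, the trifluoromethyl groups on C9 and C8, and the hydrogen on C1. How far have C4-C6 and C1-C3 come at the saddle point, and where does that put this step among its class?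

At B3LYP-D3(BJ)/def2-SVP in the gas phase: electronic energies, counted from the minimum at the reactant end of the path; a bond's progress is the share made of its change in Wiberg bond order between the path's two ends. This step's barrier is 34.3 kcal/mol and its reaction energy +7.3 kcal/mol. At the saddle point C4-C6 measures 2.15 Å (bond order 0.38) and C1-C3 measures 2.11 Å (bond order 0.41). At the saddle point the two breaking bonds have come 59% of their way on the mean; its class, 181 steps computed alike, has a median of 60%, with eight of ten from 59% to 63%: this step lies at the lower edge of that span, within a point of its end. Cut in two at their median reaction energy, +11.1 kcal/mol, these steps stand so: the less uphill half has its saddle points at a median of 60%, the other half at 61%: within a point of each other: in this class the two halves do not part; this step is of the less uphill half. Three classes computed alike, in the order of their median reaction energies, each with that median and with the median of how far the bonds have come at its saddle points: a 1,3-dipolar cycloaddition of a diazo compound to an alkyne, 248 steps: -44.2 kcal/mol, 26%; a 1,3-dipolar cycloaddition of a nitrone to an alkene, 397 steps: -20.2 kcal/mol, 39%; this step's class, 181 steps: +11.1 kcal/mol, 60%. Eight of ten or more of the steps of this step's class keep within 3 points of its median; allow for as much on a next step of the class.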